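`C[C:1](=[O:7])[C@H:2](C1OCCO1)[SiH:6](C)C>>C/[C:1]([O:7][SiH:6](C)C)=[CH:2]\C1OCCO1`

`C[C:1](=[O:7])[C@H:2](c1ccccn1)[SiH:6](C)C>>C/[C:1]([O:7][SiH:6](C)C)=[CH:2]\c1ccccn1`

The two reactions shown share their class: either one, taken from left to right as drawn, is a 1,3-shift of a silyl group from carbon to oxygen.

In both reactions the reacting atoms are the same four: C1, C2, O7 and Si6. The left-hand side of each is a methyl ketone: C1 carries the methyl group and the carbonyl oxygen O7, and its neighbour C2 is a stereocentre bearing one hydrogen, the dimethylsilyl group through Si6, and the varied group. The right-hand side of each is a silyl enol ether. Si6-O7 forms and Si6-C2 breaks. C2-C1 rises to a double bond and C1-O7 drops to a single bond. The stereocentre at C2 is gone on the right-hand side, where C2 bears its hydrogen and the varied group. The one group that is changed is the group on C2. In the 1,3-dioxolan-2-yl member it is a five-membered ring joined through the carbon between its two oxygens; in the 2-pyridyl member it is a six-membered ring joined through the carbon next to its nitrogen. On both sides this group sits directly on C2, an atom whose bonds change, and next to C1.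

A reaction energy is, for both members, the difference between the reactant and the product, each at its lowest located minimum, left-hand side subtracted from right-hand side; two reaction energies within 1.0 kcal/mol of each other are too close to call; otherwise the more negative one is named as the lower; the four reaction energies are computed at B3LYP-D3(BJ)/def2-SVP for the gas phase; neither kind of energy has structures of its own: structures and harmonic frequencies are those of B3LYP-D3(BJ)/def2-SVP; the conditions behind a free energy are an ideal gas at 1 atm for each molecule, and 298.15 K. In electronic energy, -3.8 kcal/mol is computed as the reaction energy of the 1,3-dioxolan-2-yl member, -9.7 kcal/mol as that of the 2-pyridyl member: the 2-pyridyl member is lower in reaction energy by 5.9 kcal/mol. In free energy the 1,3-dioxolan-2-yl member shows a reaction energy of -4.7 kcal/mol, the 2-pyridyl member one of -10.2 kcal/mol: the 2-pyridyl member is lower in reaction energy by 5.5 kcal/mol. The 2-pyridyl member's reaction energy less the 1,3-dioxolan-2-yl member's equals the energy of an exchange on paper, in which the 2-pyridyl member's reaction runs forwards and the 1,3-dioxolan-2-yl member's backwards. From electronic energy to free energy, -0.9 kcal/mol is the shift of the 1,3-dioxolan-2-yl member's reaction energy and -0.5 kcal/mol that of the 2-pyridyl member's; with its sign, the difference is -5.9 kcal/mol before and -5.5 kcal/mol after the change, 0.4 kcal/mol apart. From 185 reactions of this class 196 pairs were formed and counted: 0.6 kcal/mol is the median size of a difference's change, 0.5 kcal/mol that of a reaction energy's shift; in eight pairs out of ten the change is 1.2 kcal/mol or less; a lower member can be named in electronic energy in 145 pairs: in free energy the same member is lower in 136, the other in none, and the call is too close in 9; that count includes this pair. If a further pair from the class is to be judged, no correction is applied: the difference in electronic energy is taken over in free energy, and eight times out of ten that misses by 1.2 kcal/mol or less; of the 145 ranked pairs the ranking survives in 136; in this class one reaction energy alone shifts no more than a difference changes: 0.5 kcal/mol against 0.6 kcal/mol in the median; what is measured is the change of the kind of energy, not the error of the harmonic treatment. The rule, applied to this pair, misses by 0.4 kcal/mol, within the 1.2 kcal/mol allowed; and the 2-pyridyl member keeps the lower reaction energy from electronic energy to free energy.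

How often such an estimate holds was counted on some computed cases of the class; for further cases it may hold less often.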